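Bonds to account for in `O=[S@:4](c1ccc(Cl)cc1)[O:9][CH2:8][C:6]#[CH:5]>>O=[S:4](c1ccc(Cl)cc1)([CH:5]=[C:6]=[CH2:8])=[O:9]`: C5-S4 has to form and C8-O9 has to break. The step drawn here, read from left to right, is a [2,3] rearrangement of a propargyl sulfinate to an allenyl sulfone. The reactant `[CH:5]#[C:6][CH2:8][O:9][S@:4](=O)c1ccc(Cl)cc1` has S4 as a stereocentre, drawn with a defined configuration and carrying a doubly bonded oxygen, a para-chlorophenyl ring and O9. O9 links S4 to the methylene carbon C8. C8 is joined to C6, and C6 is triple-bonded to C5, a terminal carbon with one hydrogen. As C8-O9 breaks, O9-S4 rises to a double bond. C6-C8 gains double-bond character, and C5-C6 goes from triple to double as drawn. At the saddle point the reacting atoms S4, O9, C8, C6 and C5 form a ring of five atoms. The product `[CH2:8]=[C:6]=[CH:5][S:4](=O)(=[O:9])c1ccc(Cl)cc1` is new in two places: S4 now bears two doubly bonded oxygens and C5, and C5, C6 and C8 make up an allene chain with a methylene end at C8. Gas phase, electronic energies, barriers from the reactant at its lowest located minimum; the geometries come from B3LYP-D3(BJ)/def2-SVP. Between B3LYP-D3(BJ)/def2-SVP and ωB97M-V/def2-TZVP this step's barrier moves by -4.3 kcal/mol: from 32.5 kcal/mol to 28.2 kcal/mol. Eight of ten of the 85 steps of its class computed alike show a move between -6.4 kcal/mol and +0.5 kcal/mol, with a median of -4.6 kcal/mol: this step lies inside that span. The allowance is larger than the size of the class's median move, -4.6 kcal/mol, and carries more weight; for a next step of this class computed alike, add the class's median to its barrier at B3LYP-D3(BJ)/def2-SVP and allow 5.1 kcal/mol either way for the barrier at ωB97M-V/def2-TZVP: eight of ten or more of the counted steps lay inside. This step's own barriers, 32.5 kcal/mol at B3LYP-D3(BJ)/def2-SVP and 28.2 kcal/mol at ωB97M-V/def2-TZVP, differ by 4.3 kcal/mol; the sum with the median, 27.9 kcal/mol, is 0.3 kcal/mol off, within the allowance. This step belongs to the 85 steps counted.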